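Which bonds have to be made and which broken in `Br[C:8](=[CH2:5])[CH:9]=[O:7].C1C[CH:6]=[CH:2]O1>>Br[C:8]1=[CH:9][O:7][C@H:2]2OCC[C@H:6]2[CH2:5]1`, and what is each molecule on the two sides?

Two bonds have to be made, C5-C6 and O7-C2, and none has to break outright.

As drawn, from left to right, this step is a hetero-Diels-Alder reaction of a heterodiene with an alkene.

The heterodiene, `[CH2:5]=[C:8](Br)[CH:9]=[O:7]`, is an aldehyde with a bromine on the carbon next to the carbonyl group. Its chain runs from the methylene end C5 through C8, which carries the bromine, to C9, which carries one hydrogen and is double-bonded to O7. The alkene, `[CH:6]1=[CH:2]OCC1`, is a five-membered ring of four carbons and one oxygen, and its double bond is C6-C2. C2 is bonded to the ring oxygen, and C6 to a ring methylene.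

The product side holds one molecule, `Br[C:8]1=[CH:9][O:7][C@H:2]2OCC[C@H:6]2[CH2:5]1`. C5-C8 drops to a single bond, and so do C9-O7 and C6-C2, while C8-C9 rises to a double bond. The atoms C5, C8, C9, O7, C2 and C6 make up a new six-membered ring, which shares C6-C2 with the five-membered ring. In the product, C2 carries two oxygens, O7 and the ring oxygen, along with one hydrogen. C6 carries one hydrogen, and the drawing fixes the configuration at both of these carbons. C5 is a methylene between C6 and C8, and the bromine stands on C8.

Both levels are run on one set of geometries, from B3LYP-D3(BJ)/def2-SVP; all energies are electronic energies in the gas phase; reaction energies are differences between the separate, relaxed molecules of the two sides.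

The reaction energy of this step is -29.7 kcal/mol at B3LYP/def2-SVP, -36.7 kcal/mol at B3LYP-D3(BJ)/def2-SVP, a shift of -7.0 kcal/mol.

Over 174 counted steps of this class, shifts run from -8.8 kcal/mol to -5.6 kcal/mol in eight cases of ten, with a median of -6.8 kcal/mol; this step is among those counted and lies inside that span.

With a further step of this class in hand, the reaction energy at B3LYP-D3(BJ)/def2-SVP is estimated as the one at B3LYP/def2-SVP less 6.8 kcal/mol, give or take 2.0 kcal/mol, that span's farthest reach from its median; that margin is on the change of level alone.

For this step the rule yields -29.7 kcal/mol less 6.8 kcal/mol, that is -36.5 kcal/mol, against -36.7 kcal/mol at B3LYP-D3(BJ)/def2-SVP; 0.2 kcal/mol apart, inside the margin.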